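`C[C:10]#[N+:3][CH-:8][C:1](C1OCCO1)=[C:9](C)[CH3:7]`

The bond to make is H7-C10 and the bond to break is H7-C7, in the reaction `C[C:10]#[N+:3][CH-:8][C:1](C1OCCO1)=[C:9](C)[CH3:7]>>C/[CH:10]=[N:3]/[CH:8]=[C:1](/C1OCCO1)[C:9](C)=[CH2:7]`. As drawn, from left to right, this step is a [1,6] shift of hydrogen from a methyl group, cis to the dipole on the far carbon of the vinyl group, to the nitrile carbon of a C-vinyl nitrile ylide, giving a 2-azatriene. The reactant is neutral overall but carries two formal charges: plus on N3 and minus on C8, which bears one hydrogen. N3 is triply bonded to C10, and C10 carries a methyl group and no hydrogen. From C8 the chain runs to C1, which is double-bonded to C9. C1 also carries a five-membered ring with two oxygens, joined through the ring carbon that stands between those oxygens. C9 bears two methyl groups, and one of them is C7, the carbon that gives up H7. The hydrogen travels from C7 to C10 along the chain of C9, C1, C8 and N3. In the product the formal charges are gone. C10 now bears the former H7 beside its methyl group and is double-bonded to N3. C1-C8 rises to a double bond, C9-C1 drops to a single bond, and C7-C9 rises to a double bond, leaving C7 a methylene end. Barriers from the reactant at its lowest located minimum, in electronic energy, in the gas phase, on geometries optimised at B3LYP-D3(BJ)/def2-SVP. -2.0 kcal/mol: by so much this step's barrier moves from B3LYP/def2-SVP, 11.6 kcal/mol, to B3LYP-D3(BJ)/def2-SVP, 9.6 kcal/mol. Computed alike, 166 steps of its class show a median move of -1.9 kcal/mol; eight of ten of those steps lie between -3.2 kcal/mol and -0.7 kcal/mol: this step lies inside that span. The B3LYP-D3(BJ)/def2-SVP barrier of a next step computed alike is estimated from its B3LYP/def2-SVP barrier by adding the class's median, and 1.3 kcal/mol is the allowance: the sum lay that near in eight of ten or more of the steps counted. The bare distance between this step's two barriers is 2.0 kcal/mol; the class's median added gives a sum of 9.7 kcal/mol, 0.1 kcal/mol away: within the allowance. None of the 166 steps counted is this step.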